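Start with what sits on the reacting atoms, and read it straight off the drawing: `C/N=[CH:1]/N.C[C:3](C)(C)[CH:9]=O>>C[CH:3](C)C.C/N=[C:1](/N)[CH:9]=O`. In this step, as in every member of its class, a carbon-carbon bond forms, a carbon-hydrogen bond forms, a carbon-carbon bond breaks and a carbon-hydrogen bond breaks; the members are steps that start from two molecules, all from a public data set and recomputed here. Of a structure only the changing bonds, and which of them have an atom in common, decide on membership; 10 non-hydrogen atoms is the largest member's size.

Which atoms react here? They are these four: C1, C3, C9 and H1. What have you got on the left? One molecule is a formamidine. Its central carbon, C1, bears the hydrogen H1, an amino group and a doubly bonded nitrogen, and that nitrogen carries a methyl group. The other molecule is pivalaldehyde. Its carbon C3 bears three methyl groups and the formyl carbon C9, and you will find no hydrogen on it. C9 bears one hydrogen and a doubly bonded oxygen. Every species in the drawing is neutral, with no formal charge on any atom.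

Now, which bonds change? You can sort the four into two pairs, each pair sharing one atom. H1 is the shared atom of one pair: C1-H1 breaks and C3-H1 forms. C9 is the shared atom of the other: C3-C9 breaks and C9-C1 forms. And where do these four bonds meet? At the saddle point the reacting atoms form a ring of four atoms.

What is new on the right? One product is isobutane, in which C3 bears the former H1 next to its three methyl groups. The other is an amidine whose central carbon C1 now bears the formyl group.

Both barriers count from the separated molecules, at B3LYP-D3(BJ)/def2-SVP, with geometries and harmonic frequencies of that level, as ideal gases at 298.15 K and 1 atm each; in this class two molecules meet at the saddle point. A free energy of activation holds more than the electronic barrier: the changes in zero-point energy and thermal enthalpy, and the entropy change times minus the temperature. This step's barrier: 77.5 kcal/mol in electronic energy, 87.2 kcal/mol in free energy; the correction is +9.7 kcal/mol. At the saddle point the two partners travel and tumble as one body; the free motion that is lost shows in the entropy term, +11.5 kcal/mol by itself. 85 of this class's steps give a median correction of +9.8 kcal/mol; their middle four fifths span +8.4 kcal/mol to +11.1 kcal/mol; the step told here lies inside that range. On a further step of the class add 9.8 kcal/mol to the electronic barrier and keep a margin of 1.4 kcal/mol: that held in at least four of five counted steps. Checked on this step itself: 87.3 kcal/mol from the rule, 87.2 kcal/mol from the calculation, a distance of 0.1 kcal/mol, inside the margin. This step's electronic barrier is better taken from ωB97M-V/def2-TZVP, which on the same geometries gives 84.9 kcal/mol.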